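`C[c:4]1o[cH:1][c:6](O)[c:7]1O`

The forecaster thought first of a ring closure in which C4 and C1 would have to be pushed toward each other. These are the two carbons next to the ring oxygen of `C[c:4]1o[cH:1][c:6](O)[c:7]1O`. In the product `C[C:4]12O[CH:1]1[C:6](O)=[C:7]2O` a new bond, C4-C1, forms. A three-membered ring of C4, the oxygen and C1 then shares that bond with a four-membered carbon ring. C4 carries the methyl group, and C6 and C7 each carry a hydroxyl group.

How high would the barrier be? The forecaster reasoned that the oxygen bridge ties the two termini and would force the closure into the sense that is unfavourable for four electrons. It reasoned further that the stabilisation of the five-membered ring would be given up entirely. The fused small rings of the product were expected to be costly as well. The forecaster judged that the hydroxyl and methyl groups could soften this without changing the picture. From all this the forecaster concluded that the barrier should lie above what pericyclic steps usually ask.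

Where would the transition state lie? The forecaster expected it to look like the costly product, with C4 and C1 drawn in from their separation in the reactant toward a bonding distance. That would make it late.

Now to the calculation, and to geometry ahead of energy. The saddle point is identified by a single imaginary frequency of 574i cm-1, and the path has a single stage. The optimised structure there has a C4-C1 distance of 2.00 Å at the transition state, while the closed bicycle shows a C4-C1 distance of 1.46 Å at the product end of the path. On this distance, the blind forecast of 1.90 Å for C4-C1 at the transition state came out 0.10 Å too short, which counts as a hit.

How far has the bonding come at that point? A word on definitions is needed: the bond orders are of Wiberg's kind, in the IAO basis and the charges are IAO charges, at B3LYP-D3(BJ)/def2-SVP. The new contact carries a bond order of 0.42 for C4-C1 at the transition state. Around the carbon frame the analysis finds a bond order of 1.02 for C7-C4, a bond order of 1.59 for C7-C6 and a bond order of 1.00 for C6-C1. The charges on the two termini can be followed too. C4 goes from 0.13 e on C4 at the reactant end of the path to 0.36 e on C4 at the transition state. C1 goes from -0.07 e on C1 at the reactant end of the path to -0.28 e on C1 at the transition state. Counted as progress, C4-C1 has covered 36% of the way to its product bond order. As for the place of the saddle point along the path, the blind forecast that the transition state would be late does not hold: the transition state is early.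

What does the step cost? The convention comes once: unless something else is named, an energy here is an electronic energy at M06-2X/def2-TZVP on geometries from B3LYP-D3(BJ)/def2-SVP in the gas phase, and a barrier is counted from the minimum at the reactant end of the path. The closed product is reached with a reaction energy in electronic energy between the minima at the two ends of the path at M06-2X/def2-TZVP//B3LYP-D3(BJ)/def2-SVP in the gas phase that comes to 55.8 kcal/mol. For the climb itself the calculation gives a barrier in electronic energy above the minimum at the reactant end of the path at M06-2X/def2-TZVP//B3LYP-D3(BJ)/def2-SVP in the gas phase that comes to 94.5 kcal/mol. The blind forecast of 72.0 kcal/mol for the barrier in electronic energy above the minimum at the reactant end of the path at M06-2X/def2-TZVP//B3LYP-D3(BJ)/def2-SVP in the gas phase came out 22.5 kcal/mol too low.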